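Notes for later, on one cycloaddition with two ways to close the ring. The nitrone `CC[N+:5](=[CH2:2])[O-:8]` has an ethyl group on N5, two hydrogens on C2 and a formal negative charge on O8, with the formal positive charge on N5. The alkyne `Clc1cccc([C:1]#[CH:6])c1` has the chlorophenyl ring on C1 and one hydrogen on C6. C2 and C6 carry hydrogens alone, and C1 is the one alkyne carbon with a ring on it.

The product in each case has a five-membered ring holding N5, C2, O8 and the two alkyne carbons. Path one, substituted carbon at carbon: `CC[N+:5](=[CH2:2])[O-:8].Clc1cccc([C:1]#[CH:6])c1>>CC[N:5]1[CH2:2][C:1](c2cccc(Cl)c2)=[CH:6][O:8]1`. Here C2-C1 forms and O8-C6 forms, and the product is `CC[N:5]1[CH2:2][C:1](c2cccc(Cl)c2)=[CH:6][O:8]1`, with the aryl ring on the carbon bonded to C2. Path two, substituted carbon at oxygen: `CC[N+:5](=[CH2:2])[O-:8].Clc1cccc([C:1]#[CH:6])c1>>CC[N:5]1[CH2:2][CH:6]=[C:1](c2cccc(Cl)c2)[O:8]1`. Here C2-C6 forms and O8-C1 forms, and the product is `CC[N:5]1[CH2:2][CH:6]=[C:1](c2cccc(Cl)c2)[O:8]1`, with the aryl ring on the carbon bonded to O8. In both, C2-N5 drops to a single bond and C1-C6 drops from a triple to a double bond. The two paths differ in which alkyne carbon meets which end of the nitrone.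

The forecaster judged that the open carbon end C2 would leave the choice to the electronic match of the two ends. It reasoned, mistakenly, that C2 would have the larger coefficient in the occupied frontier orbital of the nitrone, which in fact has its larger coefficient on the oxygen. It thought that C6 would have the larger coefficient in the empty frontier orbital of the alkyne, since the aryl ring would push acceptor density toward the unsubstituted end. From those premises, the forecaster expected that the best overlap would join C2 to C6 and leave O8 to close onto C1. It argued that the other orientation would leave developing positive character at C6 out of reach of the aryl group. The forecaster expected that the substituted carbon at oxygen path would have the lower barrier, and it guessed how wide the gap would be.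

Energies are given in electronic energy at ωB97M-V/def2-TZVP//B3LYP-D3(BJ)/def2-SVP in the gas phase and a barrier is counted from the separated molecules, unless something else is named. On the order of the two paths, the blind forecast that the substituted carbon at oxygen path would have the lower barrier holds: the barrier in electronic energy above the separated molecules at ωB97M-V/def2-TZVP//B3LYP-D3(BJ)/def2-SVP in the gas phase on the substituted carbon at oxygen path, 12.5 kcal/mol, is lower than that on the substituted carbon at carbon path, 13.6 kcal/mol. The blind forecast of 2.5 kcal/mol for the gap by which the substituted carbon at oxygen path would lie below the other, both barriers taken in electronic energy above the separated molecules at ωB97M-V/def2-TZVP//B3LYP-D3(BJ)/def2-SVP in the gas phase, came out 1.4 kcal/mol too large, which counts as a hit.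

Now the transition states, where the reacting atoms form a ring of five atoms on each path. Bond orders are Wiberg bond orders in the IAO basis, at B3LYP-D3(BJ)/def2-SVP. For the ring with the aryl group on the carbon bonded to C2, C2-C1 stands at 31% of its change in bond order at the transition state of the substituted carbon at carbon path, and O8-C6 stands at 34% of its change in bond order. At the transition state of the substituted carbon at carbon path, O8-C6 and C2-C1 are about equally far along. That saddle point has a synchronicity of 0.95 at the transition state of the substituted carbon at carbon path.

Then the ring with the aryl group on the carbon bonded to O8: C2-C6 stands at 39% of its change in bond order at the transition state of the substituted carbon at oxygen path, while O8-C1 stands at 22% of its change in bond order. C2-C6 is further along than O8-C1 at the transition state of the substituted carbon at oxygen path. This second saddle point has a synchronicity of 0.73 at the transition state of the substituted carbon at oxygen path.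

Back to the two barriers, where the barrier in electronic energy above the separated molecules at ωB97M-V/def2-TZVP//B3LYP-D3(BJ)/def2-SVP in the gas phase of the substituted carbon at oxygen path lies 1.1 kcal/mol below that of the substituted carbon at carbon path. On that comparison, the substituted carbon at oxygen path is favoured over the substituted carbon at carbon path, of the paths computed.

What sets the two saddle points apart? Start with the average progress of the new bonds: the mean share of their change in bond order that the two forming bonds have made at the transition state of the substituted carbon at carbon path, 32%, and that at the transition state of the substituted carbon at oxygen path, 31%, are about the same. The balance between those bonds comes next, and here the synchronicity at the transition state of the substituted carbon at carbon path, 0.95, is larger than that at the transition state of the substituted carbon at oxygen path, 0.73. As for the position along the path, the transition state is early in both paths. At the far end of each path stand the products: the reaction energy in electronic energy between the separate, relaxed molecules of the two sides at ωB97M-V/def2-TZVP//B3LYP-D3(BJ)/def2-SVP in the gas phase on the substituted carbon at carbon path, -49.8 kcal/mol, is higher than that on the substituted carbon at oxygen path, -51.0 kcal/mol. A last look at the two barriers goes to the method used for the geometries, where the barrier in electronic energy above the separated molecules at B3LYP-D3(BJ)/def2-SVP in the gas phase on the substituted carbon at oxygen path, 6.5 kcal/mol, is lower than that on the substituted carbon at carbon path, 8.8 kcal/mol.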